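How high is the barrier for this step? I turn to the drawing to find out. `CN(C)c1ccc([C:5]([C@H]2C[C@@H]2c2ccc(Cl)cc2)=[O:1])cc1.[IrH+:7]<-1<-2<-3<-45(<-[NH:3](CC[O:2]5)C)<-[cH]5[cH-]1[cH]4[cH]2[cH]35>>CN(C)c1ccc([C@@H:5]([C@H]2C[C@@H]2c2ccc(Cl)cc2)[OH:1])cc1.[Ir+:7]1<-2<-3<-4<-5([O:2]CC[N:3]1C)<-[cH]1[cH]5[cH-]4[cH]3[cH]12`. The source of the geometries and energies is OrbMol v2 (a neural network potential). I read the organic partner first. C5 carries O1 as a ketone, and it also carries an aromatic ring with a dimethylamino group and a cyclopropane ring with a chlorophenyl group on it. The other partner is an iridium complex. Arrows in the drawing mark ligand atoms that lend electrons to the metal, and neighbouring carbons with arrows are held side-on as one unit. The ligands on Ir7 at the start include cyclopentadienyl and an amino alkoxide. I trace the chelate with care: N3 holds a methyl group, H3 and a carbon chain ending in O2, and O2 sits on Ir7. H7 sits on Ir7 as well. What is the total charge? The whole is neutral, as the charges drawn on the metal and on its ring cancel. Now I compare the two sides of the drawing. As the drawing has it, C5-H7 and O1-H3 form while Ir7-H7 and N3-H3 break. The step is a transfer of two hydrogens, one from iridium and one from nitrogen, to a carbonyl group. On the product side I find an alcohol at C5, and N3 keeps its methyl group and its chain.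

The drawing leaves some matters open. Do the partners drift apart at either end? At the start and at the end the two drawn molecules form a single complex. Which way does the aromatic ring on C5 sit against the metal's ring? The aromatic ring on C5 faces the ring ligand of Ir7, and the opposite arrangement was not computed.

Now I follow the shape through the three points. I begin with the carbonyl. O1-C5 runs from 1.23 Å at the outset to 1.33 Å at the top and to 1.41 Å at the finish. Next I follow the hydride. At the outset Ir7-H7 is 1.59 Å, at the top 1.89 Å, and C5-H7 moves from 1.22 Å at the top to 1.10 Å at the finish. The proton takes its own path. N3-H3 moves from 1.02 Å at the outset to 1.22 Å at the top, and O1-H3 is 0.98 Å at the finish. I want the metal's other contacts too. At the outset Ir7-N3 is 2.14 Å, at the top 2.08 Å, at the finish 1.94 Å, and at the outset Ir7-O2 is 2.06 Å, at the top 2.00 Å, at the finish 1.96 Å. How far along is the transfer at the transition state? At the saddle point the hydride lies nearer to carbon than to the metal but still bridges both, and the proton is on the move. What angles do the travelling hydrogens make? The angle Ir7-H7-C5 measures 147° at the top, and the angle N3-H3-O1 measures 169° at the top. The saddle-point length of O1-H3 is left out, as the method fixes it less well.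

I come to the energies last. OrbMol v2 was fitted to ωB97M-V/def2-TZVPD; a small network trained at that level on like steps corrected the electronic energies. Zero-point energy is not part of the electronic energies, while a hydrogen moves in this step. Energies are gas-phase electronic energy, counted from the starting form. My opening question has its answer: the path crosses a saddle point 27.8 kcal/mol above the start. Just one starting arrangement and conformer of the partners was followed. The end lies 12.9 kcal/mol above the start, and from the finish I read off a return barrier of 14.9 kcal/mol.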